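Let us start at the board with the two ketones as drawn, the oxazol-2-yl member `[O:8]=[C:4]1[CH2:9][C:5](c2ccccc2)=[C:2](c2ncco2)[CH2:1]1` and the propanoyl member `CCC(=O)[C:2]1=[C:5](c2ccccc2)[CH2:9][C:4](=[O:8])[CH2:1]1`. Both molecules are five-membered rings. In each, the carbonyl carbon C4 carries O8 and stands between two methylene carbons, C1 and C9. The ring double bond joins C2 and C5. C5 bears a phenyl group in both members, and C2 bears the group we vary. C1 hangs on C2, and C9 hangs on C5. So the varied group stands on a carbon of the ring double bond, next to C1, which is one end of a breaking bond.

We write the step out for the oxazol-2-yl member: `c1ccc([C:5]2=[C:2](c3ncco3)[CH2:1][C:4](=[O:8])[CH2:9]2)cc1>>[O+:8]#[C-:4].c1ccc([C:5](=[CH2:9])[C:2](c2ncco2)=[CH2:1])cc1`. Two bonds break, C1-C4 and C9-C4, and C4 leaves with O8 as carbon monoxide. C2-C1 and C9-C5 rise to double bonds, C4-O8 rises to a triple bond, and C5-C2 drops to a single bond. What is left is a diene with both groups on its inner carbons.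

The forecaster pictured electron density delocalised over the emerging four-carbon chain at the transition state. It reasoned that groups on C2 able to take up this density would lower the barrier. The forecaster expected the propanoyl group to gain more from the forming diene than the oxazol-2-yl group. The forecaster reasoned that the oxazole ring should conjugate weakly because its own delocalisation was already satisfied. The forecaster expected the propanoyl member to have the lower barrier, and it guessed a definite margin.

The level is ωB97M-V/def2-TZVP//B3LYP-D3(BJ)/def2-SVP in the gas phase and the energies are given in electronic energy, unless something else is named; a barrier is counted from the reactant at its lowest located minimum. The blind forecast that the propanoyl member would have the lower barrier holds: the barrier in electronic energy above the reactant at its lowest located minimum at ωB97M-V/def2-TZVP//B3LYP-D3(BJ)/def2-SVP in the gas phase for the oxazol-2-yl member, 57.4 kcal/mol, is higher than that for the propanoyl member, 55.1 kcal/mol. In the calculation, the barrier in electronic energy above the reactant at its lowest located minimum at ωB97M-V/def2-TZVP//B3LYP-D3(BJ)/def2-SVP in the gas phase of the oxazol-2-yl member lies 2.3 kcal/mol above that of the propanoyl member. As to the margin, the blind forecast of 1.5 kcal/mol for the gap by which the propanoyl member would lie below the other, both barriers taken in electronic energy above the reactant at its lowest located minimum at ωB97M-V/def2-TZVP//B3LYP-D3(BJ)/def2-SVP in the gas phase, came out 0.8 kcal/mol too small, which counts as a hit.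

Now we take each transition state in turn. C1 is the neighbour of the carbon we changed, and C9 is the neighbour of the phenyl carbon. We ask about C1-C4 and C9-C4 in each structure. C9-C4 at the transition state of the oxazol-2-yl member, 2.18 Å, is longer than C1-C4, 2.09 Å. We put the propanoyl structure beside it: C1-C4 at the transition state of the propanoyl member, 2.09 Å, is shorter than C9-C4, 2.18 Å.

We also want the progress of these bonds, and for that by bond order is meant the Wiberg bond order in the IAO basis, at B3LYP-D3(BJ)/def2-SVP. The two members are about the same in the C9-C4 distance, the C1-C4 distance, the share of its change in bond order that C9-C4 has made and the share of its change in bond order that C1-C4 has made, all at the transition state. On the position along the path, the transition state is central in both members.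

At the end of the step stand carbon monoxide and the diene, and the reaction energy in electronic energy between the separate, relaxed molecules of the two sides at ωB97M-V/def2-TZVP//B3LYP-D3(BJ)/def2-SVP in the gas phase for the propanoyl member, 26.1 kcal/mol, and that for the oxazol-2-yl member, 26.7 kcal/mol, are about the same. Last on the board goes this pair of barriers: the barrier in electronic energy above the reactant at its lowest located minimum at B3LYP-D3(BJ)/def2-SVP in the gas phase for the oxazol-2-yl member, 56.8 kcal/mol, is higher than that for the propanoyl member, 53.5 kcal/mol.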